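In `CCC[B:2](CCC)[CH2:5][C:9](C)=[O:3]>>CCC[B:2](CCC)[O:3][C:9](C)=[CH2:5]`, the bond to make is B2-O3 and the bond to break is B2-C5. As drawn, from left to right, this step is a 1,3-shift of boron from carbon to oxygen in an alpha-boryl ketone.

The reactant is an open-chain ketone with boron on the carbon next to the carbonyl group. Boron B2 carries three groups: two propyl chains, each joined through its end carbon, and the methylene carbon C5. C5 bears two hydrogens and has two further neighbours, B2 and the carbonyl carbon C9. C9 bears a methyl group beside C5, and its double bond goes to O3. O3 has no other neighbour. B2 and O3 are not bonded in the reactant, and the chain between them runs through C5 and C9. No atom on either side of the arrow carries a formal charge. The step needs no second molecule, and no atom is gained or lost. The two propyl chains and the methyl group on C9 appear unchanged on both sides.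

Four bonds change. B2-O3 is a new bond, and B2-C5 breaks. C5-C9 rises to a double bond, and C9-O3 drops to a single bond. In the product, B2 bears O3 and the two propyl chains, O3 links B2 to C9, and C5 is a terminal methylene group doubly bonded to C9, which still carries its methyl group.

Both barriers count from the reactant at its lowest located minimum, at B3LYP-D3(BJ)/def2-SVP in the gas phase, with geometries and harmonic frequencies of that level; in this class one molecule passes through the saddle point. The energy that vibrations keep at absolute zero, the zero-point energy, differs between starting point and saddle point: that difference is added. The barrier goes from 10.1 kcal/mol in electronic energy to 9.3 kcal/mol with zero-point energy: by -0.8 kcal/mol. Over 59 counted reactions of the class: a median of -0.8 kcal/mol, -2.0 kcal/mol to -0.1 kcal/mol for four in five. A margin of 1.2 kcal/mol around the electronic barrier less 0.8 kcal/mol took in at least four in five of these reactions: keep it for a further reaction. Here: 9.3 kcal/mol with the median correction, 9.3 kcal/mol by the calculation: 0.0 kcal/mol apart, inside the margin.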